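`Cc1c[c:5]([CH3:2])[cH:3][nH]1`

Three atoms make up the ring in which the bonds change at the saddle point: the methyl carbon C2, the ring carbon C5 that carries it, and the neighbouring ring carbon C3.

What happens inside that ring? The reactant `Cc1c[c:5]([CH3:2])[cH:3][nH]1` is a five-membered ring with one nitrogen and two methyl groups. The C5-C2 bond breaks and the C2-C3 bond forms, so the methyl group moves from one ring carbon to the adjacent one. The product `C[C+]1C=[C-:5][C@@H:3]([CH3:2])N1` is drawn with a negative formal charge on C5, now stripped of its substituent, and a positive formal charge on the ring carbon that bears the other methyl group. C3 holds both a hydrogen and the migrated methyl group and has become a stereocentre.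

How high does the molecule have to climb for this shift, and where does it end up? A convention is needed to say so: unless something else is named, an energy here is an electronic energy at B3LYP-D3(BJ)/def2-SVP in the gas phase, and a barrier is counted from the minimum at the reactant end of the path. The saddle point and the minima on both sides were optimised at that level, and there the calculation gives a barrier of 90.7 kcal/mol in electronic energy above the minimum at the reactant end of the path at B3LYP-D3(BJ)/def2-SVP in the gas phase. Across the whole step it gives a reaction energy of 64.0 kcal/mol in electronic energy between the minima at the two ends of the path at B3LYP-D3(BJ)/def2-SVP in the gas phase.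

How much does the number move when the dispersion correction is left out and everything else is kept? The single points give a barrier of 91.3 kcal/mol in electronic energy above the minimum at the reactant end of the path at B3LYP/def2-SVP//B3LYP-D3(BJ)/def2-SVP in the gas phase. Against the starting value, going from B3LYP-D3(BJ)/def2-SVP to B3LYP/def2-SVP//B3LYP-D3(BJ)/def2-SVP, in electronic energy in the gas phase, moves the barrier, counted from the minimum at the reactant end of the path, by 0.6 kcal/mol, which counts as about the same. For the step as a whole the calculation then gives a reaction energy of 64.4 kcal/mol in electronic energy between the minima at the two ends of the path at B3LYP/def2-SVP//B3LYP-D3(BJ)/def2-SVP in the gas phase.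

What does the next functional, taken with the other basis set, make of the same climb? The calculation gives a barrier of 87.0 kcal/mol in electronic energy above the minimum at the reactant end of the path at M06-2X/def2-TZVP//B3LYP-D3(BJ)/def2-SVP in the gas phase. In this case going from B3LYP-D3(BJ)/def2-SVP to M06-2X/def2-TZVP//B3LYP-D3(BJ)/def2-SVP, in electronic energy in the gas phase, lowers the barrier, counted from the minimum at the reactant end of the path, by 3.7 kcal/mol. Between the two ends it gives a reaction energy of 63.5 kcal/mol in electronic energy between the minima at the two ends of the path at M06-2X/def2-TZVP//B3LYP-D3(BJ)/def2-SVP in the gas phase.

And the remaining functional, again with that second basis set? The calculation gives a barrier of 85.6 kcal/mol in electronic energy above the minimum at the reactant end of the path at ωB97M-V/def2-TZVP//B3LYP-D3(BJ)/def2-SVP in the gas phase, and for the step it gives a reaction energy of 60.3 kcal/mol in electronic energy between the minima at the two ends of the path at ωB97M-V/def2-TZVP//B3LYP-D3(BJ)/def2-SVP in the gas phase. Here going from B3LYP-D3(BJ)/def2-SVP to ωB97M-V/def2-TZVP//B3LYP-D3(BJ)/def2-SVP, in electronic energy in the gas phase, lowers the barrier, counted from the minimum at the reactant end of the path, by 5.1 kcal/mol.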